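`Cc1ccc2c(c1)nc(C(C)(C)O)[n:8]2[C@@H:3]1[CH2:4][CH2:2][C@@H:5]([NH:6]C[C@H]2Cc3ccc(C#N)cc3C2)[CH2:1][CH2:7]1`

We start at the board with the rings: a benzimidazole, a cyclohexane and an indane. The benzimidazole joins the cyclohexane through N8 at C3, and it carries a methyl group on its benzene part and a dimethyl carbinol group on the carbon between its nitrogens. At C5, across the cyclohexane from C3, N6 holds a methylene link out to the saturated ring of the indane, whose benzene part bears a nitrile. Here it is: `Cc1ccc2c(c1)nc(C(C)(C)O)[n:8]2[C@@H:3]1[CH2:4][CH2:2][C@@H:5]([NH:6]C[C@H]2Cc3ccc(C#N)cc3C2)[CH2:1][CH2:7]1`

The atoms that travel are the cyclohexane's own, C3-C7-C1-C5-C2-C4, and everything else rides along on them. The ring carbons C7, C1, C2 and C4 bear only hydrogens, and the substituents sit on C3 and C5 alone. The step is a cyclohexane ring leaving its chair. The chair is the one in which N8 on C3 is equatorial and N6 on C5 is equatorial. OrbMol v2 (a neural network potential) gave both energies and geometries.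

The forecaster looked at the nitrogens facing each other across the ring, saw the relaxed trans arrangement, and took the cost to be roughly that of bare cyclohexane. The climb, the forecaster reasoned, had to pass a half-chair-like region with several ring bonds nearly eclipsed, and that torsional strain set the barrier, with the twist-boat lying about halfway up. The forecaster mistakenly thought that in a twist-boat both groups could sit pseudo-equatorially (in this trans isomer either both are isoclinal or one is pseudo-axial), and the flexible amine at N6, its side chain pointing away, seemed hardly to matter. The benzimidazole on C3 was the main concern, as its carbinol group pressed on the ring hydrogens at C4 and C7 and might add a little in the eclipsed region. The forecaster thought the twisted form could relieve some of that crowding at the end, and that the hydroxyl stayed held toward the benzimidazole ring nitrogen throughout and cancelled out of the difference. The forecast settled on a barrier just above the parent value and an end state near it.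

Now we walk the ring along the computed path. The ring starts as a chair and ends as a boat-like form. The potential imitates ωB97M-V/def2-TZVPD. In the chair the ring's puckering amplitude is 0.58 Å, at the top 0.58 Å, in the boat-like form 0.72 Å. Values are gas-phase electronic energy, measured from the starting form. The path opens with a climb of 8.5 kcal/mol to the saddle point. The path started from a single initial conformer. Counted from the start, the final form is 4.8 kcal/mol higher. From the end we then read a return barrier of 3.7 kcal/mol. Other ways out of this chair, and the other chair, were not computed. On the barrier the forecaster named 11.0 kcal/mol, which is 2.5 kcal/mol too high. For end minus start the forecast came to 6.0 kcal/mol, 1.2 kcal/mol too high.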